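Which bonds have to be made, and which give up their double character, in `CC(=O)[N-:3][N+:1](C)=[CH2:6].CO[CH:4]=[CH2:8]>>CO[C@@H:4]1[N:3](C(C)=O)[N:1](C)[CH2:6][CH2:8]1`? C6-C8 and N3-C4 form. C6-N1 drops to a single bond, and C8-C4 drops to a single bond.

As drawn, from left to right, this step is a 1,3-dipolar cycloaddition of an azomethine imine to an alkene.

What is the azomethine imine? It is `[CH2:6]=[N+:1](C)[N-:3]C(C)=O`. N1 carries the formal positive charge, a methyl group and the double bond to the methylene carbon C6. N3, bonded to N1, carries the formal negative charge and an acetyl group.

What is the alkene? It is `[CH2:8]=[CH:4]OC`. C4 carries a methoxy group and one hydrogen, and C8 is its methylene end.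

Which ends pair up? The methylene end of the alkene is joined to the methylene carbon of the azomethine imine, and the methoxy-bearing carbon to the acetyl-bearing nitrogen.

What stands at the end? The product is `CO[C@H:4]1[CH2:8][CH2:6][N:1](C)[N:3]1C(C)=O`, a five-membered ring of N1, N3, C4, C8 and C6. Both nitrogens are formally neutral there, and C4 is drawn as a stereocentre.

No structure was relaxed in a solvent model: each such model acts on the gas-phase geometries as they are; every barrier is taken from the separated molecules; the level is B3LYP-D3(BJ)/def2-SVP throughout, and the kind of energy is electronic.

In a conductor-like polarizable continuum model of acetonitrile this step's barrier is 6.8 kcal/mol; in the SMD (solvation model based on density) continuum model of acetonitrile it is 6.2 kcal/mol: the change of model shifts the barrier by -0.6 kcal/mol.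

In the class as counted, 247 steps, the barrier shifts by a median of -0.7 kcal/mol, in eight of ten steps by -1.2 kcal/mol to -0.4 kcal/mol; this step is one of the counted; it lies within that span.

When a further step of the class is taken up, the estimate of the barrier in the SMD model of acetonitrile is the value in the conductor-like model of acetonitrile less 0.7 kcal/mol; the margin on that is 0.5 kcal/mol, the span's greatest distance from the median; what the margin covers is the shift's spread among the counted steps, not a model's error; the margin of this class is larger than half of its median shift (0.5 kcal/mol against 0.7 kcal/mol): in eight of ten counted steps the barrier shifts the same way, by -1.2 kcal/mol at one end and -0.4 kcal/mol at the other.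

Taking this step as the case, 6.8 kcal/mol less 0.7 kcal/mol is 6.1 kcal/mol, while the SMD model of acetonitrile gives 6.2 kcal/mol, so that 0.1 kcal/mol lies between the two, inside the margin; had nothing been taken off, 0.6 kcal/mol would lie between the two.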